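The question: what happens in `CC(C)[C:6](=[O:4])[CH:8](O)[NH:1]C>>CC(C)[C:6]1([NH:1]C)[O:4][CH:8]1O`, how high is the barrier of this step, and what margin belongs on a further step of its class?

At the saddle point the bonds change in a ring of four reacting atoms: N1, C6, O4 and C8. The steps of one class all share one pattern of changing bonds between the same elements; in this step a carbon-nitrogen bond forms, a carbon-oxygen bond forms, a carbon-nitrogen bond breaks and a carbon-oxygen double bond becomes a single bond; the members are steps that start from one molecule, taken from two public data sets and computed anew. The sorting looks at the changing bonds and at which of them share an atom, at nothing beyond in the molecule; the members hold up to 9 non-hydrogen atoms.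

The reactant is an open-chain ketone. Its carbonyl carbon C6 is double-bonded to O4 and carries an isopropyl group and C8. C8 in turn carries a hydroxyl group, one hydrogen and N1, which makes it a carbon with two heteroatoms on it. N1 carries one hydrogen and a methyl group. In the step, N1-C6 forms, C8-O4 forms, C8-N1 breaks, and C6-O4 drops to a single bond. The product is an epoxide, and its new three-membered ring consists of C6, O4 and C8. C6 now bears the methylamino group and the isopropyl group, while C8 bears the hydroxyl group and one hydrogen and has lost its nitrogen.

Measured from the minimum at the reactant end of the path, the two barriers share one level, B3LYP-D3(BJ)/def2-SVP in the gas phase, which also gave geometries and harmonic frequencies; in this class one molecule passes through the saddle point. To the electronic barrier is added the change in zero-point energy, the energy that a molecule's vibrations keep even at absolute zero. For this step the calculation gives 63.1 kcal/mol in electronic energy and 61.2 kcal/mol with zero-point energy: its correction is -1.9 kcal/mol. Four in five of 104 counted steps of the class show a correction from -3.2 kcal/mol to -0.8 kcal/mol, median -1.8 kcal/mol; this step's correction lies inside that range. To estimate a further step of this class, take 1.8 kcal/mol off its electronic barrier and expect to be within 1.4 kcal/mol, as for at least four in five counted steps. For this step the median correction gives 61.3 kcal/mol, the computed barrier 61.2 kcal/mol: a gap of 0.1 kcal/mol, inside the margin.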